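I start with the drawing. The reaction is `COC(=O)[C:4]1=[CH:9][CH:6]=[CH:8]C1.c1coc([CH:1]=[O:7])n1>>COC(=O)[C@@:4]12C[C@@H:8]([CH:6]=[CH:9]1)[O:7][C@@H:1]2c1ncco1`. C4 carries the ester group and sits in a ring of five atoms. C4 is double-bonded to C9, C9 is singly bonded to C6, and C6 is double-bonded to C8. A methylene carbon closes that ring between C8 and C4. In the other molecule, C1 is the aldehyde carbon, with an oxazole ring attached and O7 as its oxygen. The step drawn here, read from left to right, is a hetero-Diels-Alder reaction of a diene with a heterodienophile.

Two bonds form: C4-C1 and C8-O7. C4-C9 drops to a single bond. C6-C8 drops to a single bond. C1-O7 drops to a single bond. C9-C6 rises to a double bond. At the saddle point the reacting atoms form a ring of six atoms, and the shape is exo, with the ester carbonyl group s-trans to the C4-C9 double bond.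

Now I turn to the energy. How high is the barrier? From which starting point do I count it? How far does the number move when the level changes? How far when the medium changes?

I fix the convention. The level is ωB97M-V/def2-TZVP//B3LYP-D3(BJ)/def2-SVP in the gas phase, the energies are given in electronic energy and a barrier is counted from the separated molecules, unless something else is named. The calculation gives a 17.4 kcal/mol barrier at ωB97M-V/def2-TZVP//B3LYP-D3(BJ)/def2-SVP in the gas phase, in electronic energy, above the separated molecules.

Next, the starting point. The two partners also form a complex, and that minimum is a starting point of its own. Counted that way, I have a 24.6 kcal/mol barrier at ωB97M-V/def2-TZVP//B3LYP-D3(BJ)/def2-SVP in the gas phase, in electronic energy, above the complex of the two partners. I check the gap between the two zeros on the geometry's own level. Counted from the complex of the two partners the barrier in electronic energy at B3LYP-D3(BJ)/def2-SVP in the gas phase is 10.4 kcal/mol higher than counted from the separated molecules. One caution: in a basis of this size each partner borrows the other's basis functions once the two are close, which lowers the complex and the transition state by a few kcal/mol against the separated molecules (basis-set superposition).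

Now I keep the structures and change the level. In the calculation, one set of structures, the saddle point and the minima on both sides as optimised at B3LYP-D3(BJ)/def2-SVP, gives a barrier in electronic energy above the separated molecules in the gas phase of 14.2 kcal/mol at B3LYP-D3(BJ)/def2-SVP, 16.1 kcal/mol at M06-2X/6-311+G(d,p), 14.0 kcal/mol at M06-2X/6-31G(d), 19.7 kcal/mol at ωB97X-D/6-311+G(d,p) and 17.4 kcal/mol at ωB97M-V/def2-TZVP. I take each one against the geometry's own level. Going from B3LYP-D3(BJ)/def2-SVP to M06-2X/6-311+G(d,p)//B3LYP-D3(BJ)/def2-SVP, in electronic energy in the gas phase, raises the barrier, counted from the separated molecules, by 1.9 kcal/mol. Next, going from B3LYP-D3(BJ)/def2-SVP to M06-2X/6-31G(d)//B3LYP-D3(BJ)/def2-SVP, in electronic energy in the gas phase, moves the barrier, counted from the separated molecules, by 0.2 kcal/mol: the two values count as about the same. Then, going from B3LYP-D3(BJ)/def2-SVP to ωB97X-D/6-311+G(d,p)//B3LYP-D3(BJ)/def2-SVP, in electronic energy in the gas phase, raises the barrier, counted from the separated molecules, by 5.5 kcal/mol.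

Last I change the medium. At B3LYP-D3(BJ)/def2-SVP, in electronic energy, a conductor-like polarizable continuum model of toluene in place of the gas phase moves the barrier, counted from the separated molecules, by 1.0 kcal/mol: the two values count as about the same. Next, at B3LYP-D3(BJ)/def2-SVP, in electronic energy, the SMD (solvation model based on density) continuum model of toluene in place of the gas phase raises the barrier, counted from the separated molecules, by 1.9 kcal/mol. Then, at B3LYP-D3(BJ)/def2-SVP, in electronic energy, a conductor-like polarizable continuum model of acetonitrile in place of the gas phase raises the barrier, counted from the separated molecules, by 1.7 kcal/mol. Finally, at B3LYP-D3(BJ)/def2-SVP, in electronic energy, the SMD (solvation model based on density) continuum model of acetonitrile in place of the gas phase raises the barrier, counted from the separated molecules, by 1.9 kcal/mol.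

Where does the step lead? The path closes with a reaction energy of 5.4 kcal/mol at B3LYP-D3(BJ)/def2-SVP in the gas phase, in electronic energy, between the minima at the two ends of the path. The step ends with a reaction energy of -2.7 kcal/mol at ωB97M-V/def2-TZVP//B3LYP-D3(BJ)/def2-SVP in the gas phase, in electronic energy, between the minima at the two ends of the path.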